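In `C[C@H](C[Si](C)(C)C)[c:9]1[n:1][s:5][c:4](=O)[o:7]1>>C[C@H](C[Si](C)(C)C)[C:9]#[N+:1][S-:5].O=[C:4]=[O:7]` the bonds that have to break are C9-O7 and S5-C4, and none has to form. As drawn, from left to right, this step is a loss of carbon dioxide from a 1,3,4-oxathiazol-2-one to a nitrile sulfide.

What is the reactant? `C[C@H](C[Si](C)(C)C)[c:9]1[n:1][s:5][c:4](=O)[o:7]1` is built on a five-membered ring of C9, N1, S5, C4 and O7. Read round the ring, C9 is joined to N1, N1 to S5, S5 to C4, C4 to O7, and O7 closes the ring at C9. The ring holds two carbons and three different heteroatoms: nitrogen, sulfur and oxygen.

What sits at the reacting atoms? C4 bears a carbonyl oxygen outside the ring. C9 bears the one side chain of the molecule, and its first carbon is a stereocentre with a hydrogen, a methyl group and a methylene group. That methylene links the stereocentre to a silicon atom, which carries three methyl groups. N1, S5 and O7 have no substituents.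

Which connections remain in place? The nitrogen-sulfur bond stands on both sides of the arrow, and so does the carbonyl bond at C4. The side chain is the same on both sides, with its stereocentre still attached to C9.

What is new on the right? The ring is gone, and two molecules stand there. In `C[C@@H]([C:9]#[N+:1][S-:5])C[Si](C)(C)C`, C9-N1 is drawn as a triple bond, N1 carries a formal positive charge, and S5 is a terminal atom with a formal negative charge. In `O=[C:4]=[O:7]`, C4-O7 rises to a double bond, and C4 now bears two double bonds to oxygen.

On geometries from B3LYP-D3(BJ)/def2-SVP throughout: electronic energies in the gas phase, with barriers from the reactant at its lowest located minimum. 0.0 kcal/mol: by so much this step's barrier moves from B3LYP/def2-SVP, 32.2 kcal/mol, to B3LYP-D3(BJ)/def2-SVP, 32.2 kcal/mol. In its class, 170 steps computed alike, the same change comes to -0.2 kcal/mol in the median and to between -0.4 kcal/mol and -0.1 kcal/mol in eight of ten: this step lies over the upper end of that span. A small median move, -0.2 kcal/mol: what counts on a next step of this class computed alike is the allowance, 0.2 kcal/mol around the barrier at B3LYP/def2-SVP with the median added: it held in eight of ten or more of these steps. This step's own sum, 32.0 kcal/mol, misses its barrier at B3LYP-D3(BJ)/def2-SVP by 0.2 kcal/mol: within the allowance; that allowance is the span's longer side: a step can lie beyond the nearer end of the span and within the allowance; with nothing added the two barriers lie 0.0 kcal/mol apart; this step is itself among the 170 steps counted.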